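How does this lactone lose carbon dioxide, and what separates the route to the Z-alkene from the route to the E-alkene?

Let us start with the drawing, `O=C1OCC=C[C@@H]1c1ccoc1`. It is a lactone with a six-membered ring. In the labelled form, `O=[C:4]1[O:9][CH2:6][CH:2]=[CH:7][C@@H:8]1c1ccoc1`, C8 carries the furyl group and a hydrogen, and it stands between the carbonyl carbon C4 and the alkene carbon C7. C6 is a methylene group, bonded to the ring oxygen O9 and to C2, the other alkene carbon.

Now look at the change as a whole, `O=[C:4]1[O:9][CH2:6][CH:2]=[CH:7][C@@H:8]1c1ccoc1>>O=[C:4]=[O:9].c1cc(/[CH:8]=[CH:7]\[CH:2]=[CH2:6])co1`. C8-C4 breaks and C6-O9 breaks. C4 and O9 leave in carbon dioxide, where O9-C4 rises to a double bond. In the remaining chain, C8-C7 rises to a double bond, C2-C6 rises to a double bond, and C7-C2 drops to a single bond. The furyl group stays on C8, so it ends up on one of the new double bonds. That gives the fork. The Z-alkene path ends in `[CH2:6]=[CH:2]/[CH:7]=[CH:8]\c1ccoc1`, and the E-alkene path ends in `[CH2:6]=[CH:2]/[CH:7]=[CH:8]/c1ccoc1`. Both paths change the same bonds, and they differ in the geometry about C8-C7.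

So what would one expect from the structures alone? The forecaster reasoned that the placement of the furyl group on C8 would fix the alkene geometry. The forecaster pictured the group pointing outward from the ring on the way to the E-alkene. On the way to the Z-alkene the group would lie tucked over the ring. There the furyl ring would be pushed toward the hydrogens on C6. The outward group should stay clear of its surroundings and should begin to conjugate with the forming C8-C7 double bond. The carbon dioxide fragment was expected to depart in the same way on both paths. The forecaster judged that the flat furyl group would bring a moderate penalty. The forecaster expected that the E-alkene path would have the lower barrier by a moderate gap.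

For the numbers that answer this, energies are given in electronic energy at ωB97M-V/def2-TZVP//B3LYP-D3(BJ)/def2-SVP in the gas phase, unless something else is named, and a barrier is counted from the reactant at its lowest located minimum. The blind forecast that the E-alkene path would have the lower barrier holds: the barrier in electronic energy above the reactant at its lowest located minimum at ωB97M-V/def2-TZVP//B3LYP-D3(BJ)/def2-SVP in the gas phase on the Z-alkene path, 47.3 kcal/mol, is higher than that on the E-alkene path, 44.5 kcal/mol. As for the size of the gap, the blind forecast of 3.0 kcal/mol for the gap by which the E-alkene path would lie below the other, both barriers taken in electronic energy above the reactant at its lowest located minimum at ωB97M-V/def2-TZVP//B3LYP-D3(BJ)/def2-SVP in the gas phase, came out 0.2 kcal/mol too large, which counts as a hit. In the calculation, the barrier in electronic energy above the reactant at its lowest located minimum at ωB97M-V/def2-TZVP//B3LYP-D3(BJ)/def2-SVP in the gas phase of the E-alkene path lies 2.8 kcal/mol below that of the Z-alkene path. The E-alkene path is favoured over the Z-alkene path, of the paths computed.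

What do the two transition states look like inside? First a word on our yardsticks: the charges are IAO charges and the bond orders are of Wiberg's kind, in the IAO basis, at B3LYP-D3(BJ)/def2-SVP. The transition state is central in both paths. Take the two breaking bonds next: at the Z-alkene transition state, C6-O9 is further along than C8-C4, and C6-O9 is further along than C8-C4 at the E-alkene transition state. Set side by side, the two paths are about the same in the share of its change in bond order that C8-C4 has made, the share of its change in bond order that C6-O9 has made, the charge on C8, the charge on C6, the charge on O9 and the charge on C4, all at the transition state.

Now to the products: the reaction energy in electronic energy between the separate, relaxed molecules of the two sides at ωB97M-V/def2-TZVP//B3LYP-D3(BJ)/def2-SVP in the gas phase on the Z-alkene path, -0.7 kcal/mol, is higher than that on the E-alkene path, -3.4 kcal/mol. One more pair of barriers completes the answer: the barrier in electronic energy above the reactant at its lowest located minimum at B3LYP-D3(BJ)/def2-SVP in the gas phase on the Z-alkene path, 40.8 kcal/mol, is higher than that on the E-alkene path, 38.5 kcal/mol.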